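What does a second kind of calculation do to the barrier of this step, and what do I allow for on a next step of its class?

Let us begin with what sits at the reacting atoms in the reaction as drawn: `[CH3:4][OH:5].CC(C)C[N:7]=[C:1](C)C>>[CH2:4]=[O:5].CC(C)C[NH:7][CH:1](C)C`. The step drawn here, read from left to right, is an uncatalysed transfer of two hydrogens from an alcohol to an imine.

Take the alcohol. It is methanol, and its carbon, C4, bears three hydrogens and O5. One of those three hydrogens is H4, the one that takes part here; the other two stay on C4 throughout. O5 bears C4 and H5. C4 therefore carries no carbon group at all, and the hydrogen on O5 and the hydrogen on C4 sit on neighbouring atoms.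

Now the imine. Its reacting atoms are C1 and N7, joined by a double bond. C1 bears two methyl groups and no hydrogen. N7 bears an isobutyl group, attached through its methylene carbon, and no hydrogen either. The branch point of that group lies two bonds from N7.

Between these two molecules, two bonds form, H4-C1 and H5-N7, and two break, H4-C4 and O5-H5. C4-O5 rises to a double bond, and C1-N7 drops to a single bond.

New on the right are formaldehyde, in which C4 bears two hydrogens and is doubly bonded to O5, and a secondary amine. In that amine, N7 bears the former H5 and C1 bears the former H4 beside its two methyl groups. The isobutyl group stands unchanged on N7.

Gas phase, electronic energies, barriers from the separated molecules; the geometries come from B3LYP-D3(BJ)/def2-SVP. This step's barrier is 24.4 kcal/mol at B3LYP/def2-SVP and 17.9 kcal/mol at B3LYP-D3(BJ)/def2-SVP: it moves by -6.5 kcal/mol. Over 76 steps of the class, computed alike, that change has a median of -6.5 kcal/mol; its middle eight tenths run from -7.9 kcal/mol to -5.5 kcal/mol: this step lies inside that span. What to allow for on a next step of this class computed alike: 1.4 kcal/mol around the barrier at B3LYP/def2-SVP with the class's median added, as in eight of ten or more of these steps. For this step the sum is 17.9 kcal/mol and the barrier at B3LYP-D3(BJ)/def2-SVP 17.9 kcal/mol: 0.0 kcal/mol apart, within the allowance; with nothing added the two barriers lie 6.5 kcal/mol apart; this step is itself among the 76 steps counted. B3LYP-D3(BJ)/def2-SVP puts this step's barrier too low: on the same geometries ωB97M-V/def2-TZVP gives 28.6 kcal/mol.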